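A: Both reactants are five-membered ring sulfones, `COC(OC)[C:4]1=[C:8](C)[CH2:1][S:6](=O)(=O)[CH2:2]1` with the dimethoxymethyl group and `CO[C:4]1=[C:8](C)[CH2:1][S:6](=O)(=O)[CH2:2]1` with the methoxy group. S6 carries two oxygens and is bonded to C1 and C2, while C4 and C8 share the ring double bond. C8 bears a methyl group and is bonded to C1. C4 is bonded to C2 and bears the group that varies.

B: Which bonds change?

A: C1-S6 and C2-S6 break and sulfur dioxide leaves. C1-C8 and C4-C2 rise to double bonds, and C8-C4 drops to a single bond. The varied group stands on C4, an end of both C4-C2 and C8-C4, next to the carbon of C2-S6.

B: What would one expect from the two groups, going by the structures alone?

A: The forecaster reasoned that the oxygen lone pair of the methoxy group would feed the positive character developing at C4 as the ring double bond dissolves. It expected the unconjugated dimethoxymethyl group to pull inductively through its two oxygens and to destabilize the transition state. The forecaster expected the methoxy member to have the lower barrier, and it guessed a figure for the gap. Unless something else is named, an energy here is an electronic energy at ωB97M-V/def2-TZVP on geometries from B3LYP-D3(BJ)/def2-SVP in the gas phase, and a barrier is counted from the reactant at its lowest located minimum. In the calculation, the barrier in electronic energy above the reactant at its lowest located minimum at ωB97M-V/def2-TZVP//B3LYP-D3(BJ)/def2-SVP in the gas phase of the dimethoxymethyl member lies 2.7 kcal/mol above that of the methoxy member. The blind forecast that the methoxy member would have the lower barrier holds: the barrier in electronic energy above the reactant at its lowest located minimum at ωB97M-V/def2-TZVP//B3LYP-D3(BJ)/def2-SVP in the gas phase for the methoxy member, 31.4 kcal/mol, is lower than that for the dimethoxymethyl member, 34.1 kcal/mol. As for the size of the gap, the blind forecast of 2.0 kcal/mol for the gap by which the methoxy member would lie below the other, both barriers taken in electronic energy above the reactant at its lowest located minimum at ωB97M-V/def2-TZVP//B3LYP-D3(BJ)/def2-SVP in the gas phase, came out 0.7 kcal/mol too small, which counts as a hit.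

B: Now the transition states. The carbon next to the changed group comes up for questioning: how long is C2-S6?

A: The charges are IAO charges and the bond orders are of Wiberg's kind, in the IAO basis, at B3LYP-D3(BJ)/def2-SVP. C2-S6 at the transition state of the methoxy member, 2.08 Å, is shorter than that bond at the transition state of the dimethoxymethyl member, 2.45 Å.

B: And the other carbon-sulfur bond?

A: C1-S6 at the transition state of the methoxy member, 2.36 Å, is longer than that bond at the transition state of the dimethoxymethyl member, 2.13 Å.

B: How do the two bonds compare within each member?

A: C2-S6 at the transition state of the methoxy member, 2.08 Å, is shorter than C1-S6, 2.36 Å. C2-S6 at the transition state of the dimethoxymethyl member, 2.45 Å, is longer than C1-S6, 2.13 Å, and C2-S6 is further along than C1-S6 at the transition state of the dimethoxymethyl member. Along the path, the transition state is central in both members.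

B: Where does the step end?

A: At the end of the step, the reaction energy in electronic energy between the separate, relaxed molecules of the two sides at ωB97M-V/def2-TZVP//B3LYP-D3(BJ)/def2-SVP in the gas phase for the methoxy member, 14.5 kcal/mol, is lower than that for the dimethoxymethyl member, 19.2 kcal/mol.

B: What sits on the reacting atoms at the saddle point?

A: On sulfur, the charge on S6 at the transition state of the methoxy member, 1.56 e, is more positive than that at the transition state of the dimethoxymethyl member, 1.52 e. At the carbon on the methyl side, the charge on C1 at the transition state of the dimethoxymethyl member, -0.36 e, is more negative than that at the transition state of the methoxy member, -0.31 e. At the carbon next to the changed group, the charge on C2 at the transition state of the dimethoxymethyl member, -0.30 e, is more positive than that at the transition state of the methoxy member, -0.42 e.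

B: Does the charge on C2 at the transition state go along with the barrier here?

A: In this pair the lower barrier in electronic energy above the reactant at its lowest located minimum at ωB97M-V/def2-TZVP//B3LYP-D3(BJ)/def2-SVP in the gas phase goes with the more negative charge on C2 at the transition state.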